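What happens when this diazo ketone meets this nitroalkene, and how high is the barrier of the step?

Start from the reaction as drawn, `CC(=O)[CH:3]=[N+:5]=[N-:7].C/[CH:9]=[CH:8]/[N+](=O)[O-]>>CC(=O)[C@@H:3]1[N:5]=[N:7][C@H:8]([N+](=O)[O-])[C@H:9]1C`, and read off the groups. On the left, an acetyl group sits directly on C3, the carbon end of the diazo unit, and one hydrogen sits there too. C3 is double-bonded to N5, which bears a formal positive charge. N5 is double-bonded to N7, the terminal nitrogen, which bears a formal negative charge. In the alkene, a nitro group sits on C8 and a methyl group on C9. These two carbons share a double bond, with the two groups drawn trans to each other, and each carbon also bears one hydrogen.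

The diazo unit has two ends, C3 and N7, with N5 between them. The alkene has two neighbouring carbons, C8 and C9. Now read the product the same way. C3 is bonded to C9 and N7 to C8, so C3, N5, N7, C8 and C9 are closed into one ring. The acetyl group stays on C3, the nitro group on C8 and the methyl group on C9. The acetyl-bearing carbon is thus joined to the methyl-bearing carbon, and the terminal nitrogen to the nitro-bearing carbon. Both nitrogens remain in the ring, joined by a double bond and with no formal charge. C3, C8 and C9 are each drawn with a defined configuration.

So C3-C9 and N7-C8 form in the same step. At the transition state the reacting atoms form a ring of five atoms, and the acetyl carbonyl group is s-trans to the reacting C3-N5 double bond. How high does that saddle point stand?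

No structure was relaxed in a solvent: each number there rests on single points at the gas-phase geometries and is set against the gas phase; energies are electronic, at B3LYP-D3(BJ)/def2-SVP, the barrier counted from the complex of the two partners; 0.5 kcal/mol or less counts as about the same. The calculation gives this step a barrier of 19.6 kcal/mol in the gas phase. The saddle point in question is the one that joins C3 to C9 and N7 to C8. For acetonitrile, the conductor-like model lowers the barrier by 1.9 kcal/mol; SMD lowers it by 2.4 kcal/mol. For toluene, the conductor-like model lowers the barrier by 1.0 kcal/mol; SMD lowers it by 1.2 kcal/mol. Acetonitrile leaves the barrier 0.9 kcal/mol below where toluene leaves it, both in the conductor-like model. The charges are IAO charges. The labelled atoms are C3, N5 and N7 of the diazo unit and C8 and C9 of the alkene: at them C3-C9 and N7-C8 form, C3-N5 and C9-C8 drop to a single bond, and N5-N7 is drawn as a double bond on both sides. Signs aside, the labelled atoms bear 0.19 e less charge at the transition state than at the reactant end of the path. Of every 100 steps computed alike whose labelled atoms bear over 0.10 e less charge, signs aside, at the transition state, acetonitrile in the conductor-like model lowers the barrier in 31, leaves it about the same in 37 and raises it in 32: this step is one of the 31 with the lower barrier; in SMD acetonitrile lowers this step's barrier.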